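`CCC/[CH:1]=[CH:2]/[O:5][CH2:8]/[CH:7]=[CH:3]\C`

A propyl group sits on C1 and a methyl group sits on C3 of the ether `CCC/[CH:1]=[CH:2]/[O:5][CH2:8]/[CH:7]=[CH:3]\C`. C1 is doubly bonded to C2, and C2 bears a hydrogen and O5. O5 links this vinyl unit to the methylene carbon C8, and C8 is attached to C7, which is doubly bonded to C3. The two carbon-carbon double bonds thus stand at the two ends of an open chain of six atoms, with the oxygen and the methylene group between them. C1 and C3 are the termini of that chain, and each bears one alkyl group and one hydrogen.

The product as drawn is `CCC[C@@H:1]([C@@H:3](C)[CH:7]=[CH2:8])[CH:2]=[O:5]`. Setting the two structures side by side gives the changes in bonding. C1-C3 forms and joins the two termini, while O5-C8 breaks, so the chain opens at the ether oxygen. C2-O5 rises to a double bond, which makes C2 an aldehyde carbon. C8-C7 rises to a double bond, which leaves a terminal vinyl group on C3. C1-C2 drops to a single bond, and C7-C3 drops to a single bond. No atom enters or leaves, so the step is an isomerisation, a Claisen rearrangement that turns an ether into an aldehyde. C1 now carries the propyl group, the formyl group and C3, and C3 carries the methyl group, the vinyl group and C1; both are stereocentres in the product as drawn. At the transition state the reacting atoms form a ring of six atoms with a chair shape. How high is the barrier at this saddle point?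

Each number in a solvent rests on single points at the gas-phase geometries, in electronic energy at B3LYP-D3(BJ)/def2-SVP, and is set against the gas phase; the barrier is counted from the minimum at the reactant end of the path; up to 0.5 kcal/mol counts as about the same. For this step the calculation finds a barrier of 25.2 kcal/mol in the gas phase. The conductor-like model lowers the barrier by 1.2 kcal/mol in acetonitrile and lowers it by 0.6 kcal/mol in toluene. SMD lowers the barrier by 0.4 kcal/mol in acetonitrile and leaves it unchanged to the tenth of a kcal/mol in toluene: both count as about the same as in the gas phase. For acetonitrile SMD leaves the barrier 0.8 kcal/mol above the conductor-like model's, the larger of the two gaps between the models. Charges are IAO charges. The labelled atoms are C1 and C2 of the vinyl unit, the ether oxygen O5, the methylene carbon C8, and C7 and C3 of the other double bond; at them C1-C3 forms, O5-C8 breaks, C2-O5 and C8-C7 each rise to a double bond, and C1-C2 and C7-C3 each drop to a single bond. Signs aside, the labelled atoms bear 0.17 e more charge at the transition state than at the reactant end of the path. In every 100 steps computed alike whose labelled atoms bear over 0.10 e more charge, signs aside, at the transition state, acetonitrile in the conductor-like model lowers the barrier in 64, raises it in 16 and leaves it about the same in 20: this step belongs to the 64 with the lower barrier; in SMD acetonitrile leaves this step's barrier about the same.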